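In the reaction as drawn, `CS(=O)(=O)[C:2]([CH:4]=[CH2:6])=[CH2:7].N#C[C:9]#[C:1]C#N>>CS(=O)(=O)[C:2]1=[CH:4][CH2:6][C:9](C#N)=[C:1](C#N)[CH2:7]1`, the reacting carbons of the one molecule are two methylene ends, C6 and C7, and those of the other are C9 and C1, each of which carries a cyano group. As drawn, from left to right, this step is a Diels-Alder reaction with an alkyne as the dienophile. The molecule with the methylene ends is a four-carbon diene, with the double bonds C2-C7 and C6-C4 joined through the single bond C4-C2. A methylsulfonyl group stands on C2, the neighbour of C7, while C4, the neighbour of C6, carries one hydrogen. The other reactant has the triple bond C9-C1 with the same substituent at each end. The product side holds a single molecule, a six-membered carbocycle. Two bonds form, and both are new on the product side: C6-C9 and C7-C1. C2-C7 drops to a single bond, and C6-C4 drops to a single bond. C4-C2 rises to a double bond. C9-C1 drops from a triple to a double bond. In the ring, C6 is a methylene carbon between C4 and C9, and C7 is a methylene carbon between C2 and C1. The geometries come from B3LYP-D3(BJ)/def2-SVP and stay the same at both levels; each reaction energy is taken between the separate, relaxed molecules of the two sides; the energies are electronic, in the gas phase. At M06-2X/def2-TZVP this step's reaction energy is -68.4 kcal/mol; at ωB97M-V/def2-TZVP it is -72.3 kcal/mol; the shift is -3.9 kcal/mol. Over 121 counted steps of this class, the median shift is -4.1 kcal/mol and eight of ten fall between -5.1 kcal/mol and -3.3 kcal/mol; this step, one of those counted, lies inside that span. As to a further step of the class, its reaction energy at M06-2X/def2-TZVP less 4.1 kcal/mol stands for the one at ωB97M-V/def2-TZVP, with a margin of 1.0 kcal/mol (how far the span above reaches from its median); the margin tells how well the one level can stand in for the other in this class, not how accurate either is. For this step the rule yields -68.4 kcal/mol less 4.1 kcal/mol, that is -72.5 kcal/mol; at ωB97M-V/def2-TZVP the calculation gives -72.3 kcal/mol; the difference, 0.2 kcal/mol, is inside the margin.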